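`C[N:7]([SiH3:4])[C:8](c1ccncc1)=[O:6]`

Structures first. N7 carries a methyl group, a silyl group through Si4, and the carbonyl carbon C8. C8 carries O6 as its carbonyl oxygen, plus a pyridine ring. The step as drawn: `C[N:7]([SiH3:4])[C:8](c1ccncc1)=[O:6]>>C/[N:7]=[C:8](\c1ccncc1)[O:6][SiH3:4]`. As drawn, from left to right, this step is a 1,3-shift of a silyl group from nitrogen to oxygen. Si4-O6 forms and Si4-N7 breaks in the same step. N7-C8 rises to a double bond and C8-O6 drops to a single bond.

What would one guess from that alone? The forecaster pictured silicon bridging N7 and O6 at the saddle point with about five neighbours. It reasoned that silicon would tolerate such bridging. The forecaster expected the tight cyclic arrangement and the partial loss of amide stabilisation to push the barrier up. For the overall energy, silicon should bind oxygen more strongly than nitrogen, which should favour the product. The amide would lose its stabilisation, and that would work against the product. The forecaster judged that these effects would nearly cancel. It expected the oxygen preference of silicon and conjugation of the new carbon-nitrogen double bond with the ring to tip the step slightly downhill.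

Now the numbers. What follows is electronic energy at ωB97M-V/def2-TZVP on geometries from B3LYP-D3(BJ)/def2-SVP in the gas phase wherever nothing else is named, with each barrier counted from the reactant at its lowest located minimum. Starting from the bare electronic energy, the calculation arrives at a barrier in electronic energy above the reactant at its lowest located minimum at ωB97M-V/def2-TZVP//B3LYP-D3(BJ)/def2-SVP in the gas phase that comes to 10.8 kcal/mol. The blind forecast of 25.0 kcal/mol for the barrier in electronic energy above the reactant at its lowest located minimum at ωB97M-V/def2-TZVP//B3LYP-D3(BJ)/def2-SVP in the gas phase came out 14.2 kcal/mol too high.

Next, the other kinds of energy for the same saddle point. With vibrations entering, the first entry is a barrier in electronic energy with zero-point energy above the reactant at its lowest located minimum at ωB97M-V/def2-TZVP//B3LYP-D3(BJ)/def2-SVP in the gas phase that comes to 10.4 kcal/mol. Then comes a barrier in enthalpy above the reactant at its lowest located minimum at ωB97M-V/def2-TZVP//B3LYP-D3(BJ)/def2-SVP in the gas phase that comes to 9.9 kcal/mol. Free energy enters as a barrier in free energy (harmonic, 1 atm) above the reactant at its lowest located minimum at ωB97M-V/def2-TZVP//B3LYP-D3(BJ)/def2-SVP in the gas phase that comes to 10.8 kcal/mol. Handling the low modes after Grimme yields a barrier in free energy (low modes after Grimme, 1 atm) above the reactant at its lowest located minimum at ωB97M-V/def2-TZVP//B3LYP-D3(BJ)/def2-SVP in the gas phase that comes to 10.7 kcal/mol.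

A standard state is the reference condition at which each species is taken to be present when a free energy is quoted; for dissolved species it is a fixed molarity, whereas the other convention is a fixed gas pressure. The harmonic version on the molar state is a barrier in free energy (harmonic, 1 M) above the reactant at its lowest located minimum at ωB97M-V/def2-TZVP//B3LYP-D3(BJ)/def2-SVP in the gas phase that comes to 10.8 kcal/mol. The Grimme version on that state is a barrier in free energy (low modes after Grimme, 1 M) above the reactant at its lowest located minimum at ωB97M-V/def2-TZVP//B3LYP-D3(BJ)/def2-SVP in the gas phase that comes to 10.7 kcal/mol.

Where does the count start? The minimum at the reactant end of the path is a starting point of its own, and from there the calculation has a barrier in electronic energy above the minimum at the reactant end of the path at ωB97M-V/def2-TZVP//B3LYP-D3(BJ)/def2-SVP in the gas phase that comes to 10.8 kcal/mol.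

Last, where the step leads. The step comes to a reaction energy of 2.9 kcal/mol in electronic energy between the minima at the two ends of the path at ωB97M-V/def2-TZVP//B3LYP-D3(BJ)/def2-SVP in the gas phase. It also shows a reaction energy of 4.6 kcal/mol in electronic energy between the minima at the two ends of the path at B3LYP-D3(BJ)/def2-SVP in the gas phase. It further shows a reaction energy of 2.9 kcal/mol in electronic energy between the separate, relaxed molecules of the two sides at ωB97M-V/def2-TZVP//B3LYP-D3(BJ)/def2-SVP in the gas phase. The blind forecast of -3.0 kcal/mol for the reaction energy in electronic energy between the separate, relaxed molecules of the two sides at ωB97M-V/def2-TZVP//B3LYP-D3(BJ)/def2-SVP in the gas phase came out 5.9 kcal/mol too low.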